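`Nc1ncc([C:8](CCNC(c2ccc[nH]2)=[O:1])=[O:2])[nH:10]1.[MnH:4]<-1<-2(<-[P:7](C)(C)CC[NH:3]2CC[P:6]1(C)C)(<-[C-]#[O+])<-[C-]#[O+]`

How high is the barrier when a manganese hydride hands H4 to a ketone? Start from the step itself: `Nc1ncc([C:8](CCNC(c2ccc[nH]2)=[O:1])=[O:2])[nH:10]1.[MnH:4]<-1<-2(<-[P:7](C)(C)CC[NH:3]2CC[P:6]1(C)C)(<-[C-]#[O+])<-[C-]#[O+]>>[Mn+:4]<-1<-2(<-[NH:3](CC[P:6]2(C)C)CC[P:7]1(C)C)(<-[C-]#[O+])<-[C-]#[O+].Nc1ncc([C@H:8](CCNC(c2ccc[nH]2)=[O:1])[O-:2])[nH:10]1`. The step is a hydride transfer from manganese to a carbonyl carbon, which gives an ion pair. By the drawing, C8-H4 forms while Mn4-H4 breaks. OrbMol v2 (a neural network potential) gave energies and structures. An arrow in the drawing is a bond whose two electrons come from the ligand. The ligands on Mn4 at the start include two carbon monoxide ligands and an amine pincer with two dimethylphosphino arms. Mn4 also holds H4, and N3 of the pincer carries H3. The acceptor is C8, a ketone carbon bearing O2. On one side it is bonded to a five-membered ring with two nitrogens and an amino group, with H10 on one of those nitrogens. On the other side sits a chain ending in an amide, with oxygen O1, and a second five-membered ring holding one nitrogen. Keep an eye on H3, H10, O1 and O2 for later. The two molecules form one complex at the start. The step ends at an ion pair, in which O2 is held by H3 on N3. It is not drawn, but at the end H4 is still held by Mn4 as well. All three points were calculated with paired spins, as a singlet.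

The forecaster saw the structures, the type of step, the method and a remark on the start, and no number. The forecaster judged H4 fairly hydridic on a metal enriched by the phosphine arms and the amine, though it reasoned that the carbon monoxide ligands tempered that donation. It judged C8 a modest acceptor, as the attached amino-substituted ring pushed electron density into the carbonyl and raised the cost of attack. It expected H3 and H10 to hold the charge building on O2, with the pendant amide perhaps helping, and reasoned that these contacts stabilised both the saddle point and the product. It judged charge separation in the gas phase costly, but reasoned that the tight pairing of the cationic metal fragment and the alkoxide kept the step only moderately uphill. It added a little to the barrier for the hydrogen-bonded start. It expected a somewhat late saddle point, with the new bond to H4 still well stretched and the metal keeping contact with the departing hydride.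

Now the calculation itself. Pincer first. Mn4-N3 is 2.14 Å at the top of the barrier, and Mn4-P6 is 2.23 Å at the top of the barrier. At the top of the barrier Mn4-P7 comes to 2.28 Å. Next comes the moving hydrogen. C8-H4 stands at 1.67 Å at the top of the barrier, and at the top of the barrier Mn4-H4 is 1.71 Å. The forecast of 1.58 Å for C8-H4 at the transition state lay 0.09 Å too short, and the guess for Mn4-H4 at the transition state, 1.78 Å, proved 0.07 Å too long. On to the oxygens and their partners. O2-C8 is 1.25 Å at the top of the barrier. At the top of the barrier N3-H3 measures 1.03 Å, and at the top of the barrier O2···H3 comes to 1.83 Å. At the top of the barrier the distance H10···O1 measures 2.0 Å; it is 3.4 Å in the starting form and 1.9 Å in the final form. No bond lengths are given for the start and the end, as too few were checked.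

On to the energies. OrbMol v2 was fitted to ωB97M-V/def2-TZVPD; a small network taught at that level on like steps corrected its electronic energies. The electronic energies contain no zero-point energy, while a hydrogen moves in this step. Energies are gas-phase electronic energy, counted from the starting minimum. The forward step has a barrier of 10.3 kcal/mol. A single conformer and arrangement of the partners was followed, and a lower one is not ruled out. The end lies 3.4 kcal/mol above the start, and the ion pair faces 6.9 kcal/mol for the reverse step. The guess for the barrier, 13.0 kcal/mol, ended up 2.7 kcal/mol too high, and for the end minus the start the forecast stood at 6.0 kcal/mol, 2.6 kcal/mol too high. Just this step of the cycle was calculated.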